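`[CH2:9]=[S+:5][O-:8].O=[N+]([O-])c1cccc([C:3]#[CH:2])c1`

C9-C3 and O8-C2 are the bonds to look for in `[CH2:9]=[S+:5][O-:8].O=[N+]([O-])c1cccc([C:3]#[CH:2])c1>>O=[N+]([O-])c1cccc([C:3]2=[CH:2][O:8][S:5][CH2:9]2)c1`.

As drawn, from left to right, this step is a 1,3-dipolar cycloaddition of a sulfine (a thiocarbonyl oxide) to an alkyne.

What are the two molecules on the left? The sulfine is a chain of three atoms: the methylene end C9 is double-bonded to S5, which carries a formal positive charge, and S5 is single-bonded to O8, which carries a formal negative charge. In the alkyne, C3 is triple-bonded to C2. C2 bears one hydrogen, and C3 stands on a benzene ring with a nitro group in the meta position.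

What stands on the right? There is one molecule, with a five-membered ring of C3, C2, O8, S5 and C9. The nitrophenyl group hangs on C3, C2 bears its hydrogen and C9 its two hydrogens. Neither S5 nor O8 carries a formal charge here.

Which bonds are new, and which are gone? C9-C3 is new and joins the methylene end to the carbon bearing the aryl ring; O8-C2 is new and joins the oxygen to the carbon bearing the hydrogen. As drawn, no link between two atoms is lost. C9-S5 drops to a single bond, and C3-C2, triple on the left, is double on the right.

A reaction energy is the difference between the separate, relaxed molecules of the two sides; electronic energies in the gas phase are used throughout; both levels are run on one set of geometries, from B3LYP-D3(BJ)/def2-SVP.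

This step's reaction energy is -60.3 kcal/mol at B3LYP/def2-SVP and -66.6 kcal/mol at B3LYP-D3(BJ)/def2-SVP: the reaction energy shifts by -6.3 kcal/mol.

Within the class, over 679 counted steps, the shift has a median of -8.7 kcal/mol, eight of ten from -10.6 kcal/mol to -6.5 kcal/mol; this step, one of those counted, lies over that span.

Given a further step of the class, the class's rule gives its reaction energy at B3LYP-D3(BJ)/def2-SVP as the one at B3LYP/def2-SVP less 8.7 kcal/mol; the margin is 2.2 kcal/mol, as far as that span reaches from the median; the margin tells how well the one level can stand in for the other in this class, not how accurate either is.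

On this step: -60.3 kcal/mol less 8.7 kcal/mol gives -69.0 kcal/mol, against -66.6 kcal/mol at B3LYP-D3(BJ)/def2-SVP; the difference, 2.4 kcal/mol, is outside the margin. Oxidised sulfur needs a larger basis than def2-SVP. On the same geometries the more reliable ωB97M-V/def2-TZVP gives this step a reaction energy of -52.2 kcal/mol.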